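We put the molecule on the board: `c1(C([NH:7][C@H:6]2[CH2:8][CH2:4][C@H:5]([C:2](C)(C)C)[CH2:1][CH2:3]2)=O)cnn2c1nc(cc2C)C`

We start at the end with the two methyl groups, which sit on the six-membered ring of a fused aromatic unit, and we cross to its five-membered ring, which carries the amide. From the carbonyl carbon we step to N7, and N7-C6 brings us into a cyclohexane ring. We follow that ring around as C6-C8-C4-C5-C1-C3, with C6 and C5 facing each other across it, and C5 bonded to C2, the central carbon of a tert-butyl group. That ring is the moving part, and the aromatic unit stays where it is.

What happens here is a cyclohexane ring moving out of its chair. The chair is the one in which N7 on C6 is equatorial and C2 on C5 is equatorial. From the chair the ring passes to a twist-boat. Energies and geometries were produced by a neural network potential, OrbMol v2. We begin with a forecast made blind, from the drawing and the motion alone.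

The forecaster took this as the best possible starting chair, with no axial crowding, and laid the whole cost on the ring itself. Leaving it meant forcing several ring torsions through near-eclipsed geometries, and the twist-boat kept some eclipsing and a mild flagpole-type contact, which led the forecaster to borrow both figures from the parent ring. With the substituents opposite each other, a twist-boat seemed available in which both stayed pseudo-equatorial, pointing outward, but that was a mistake: in a twist-boat of this trans isomer, either both are isoclinal or one is pseudo-axial. The forecaster judged that the tert-butyl group at C5 added only a small penalty through gauche contacts with C1 and C4, while the amide at C6, small at its attachment point, rotated and adapted. The fused aromatic part looked like a distant spectator, and a weak contact from the hydrogen on N7 to the nearby ring nitrogen seemed to persist in both forms and cancel. The forecaster therefore settled on values slightly above those of the parent ring for both the barrier and the end point.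

Now we set the calculation beside that forecast. The potential stands in for ωB97M-V/def2-TZVPD. We take the geometry first and write the ring's shape along the path on the board. The ring's puckering amplitude is 0.58 Å in the chair, 0.59 Å in the transition state and 0.78 Å in the twist-boat. Barriers start from the starting minimum, as gas-phase electronic energy, except where stated. At the top of the path we find a barrier of 11.0 kcal/mol in electronic energy. The path was traced from one starting conformer. For the barrier in electronic energy the guess, 11.0 kcal/mol, equals what was computed. Next to it we write 11.3 kcal/mol as the free energy of activation at 298 K (low modes treated after Grimme). We add a barrier of 5.8 kcal/mol in electronic energy for the way back. The step ends 5.2 kcal/mol above its start in electronic energy. In free energy at 298 K the end lies at 5.6 kcal/mol against the start. The guess for the end minus the start in electronic energy, 6.3 kcal/mol, was 1.1 kcal/mol too high. The inverted chair lies beyond this step and was not computed.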